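In `COC/[C:2]([CH:4]=[O:5])=[C:8](\C)[CH3:7]`, C2 carries a methoxymethyl group and the formyl carbon C4, whose carbonyl oxygen is O5. C2 is double-bonded to C8, and C8 carries two methyl groups, one of them C7, which bears the hydrogen H7. What has to change to arrive at `COC/[C:2](=[CH:4]/[OH:5])[C:8](C)=[CH2:7]`? The H7-C7 bond breaks and the H7-O5 bond forms. C7-C8 rises to a double bond, C2-C4 rises to a double bond, C8-C2 drops to a single bond, and C4-O5 drops to a single bond. The step drawn here, read from left to right, is a [1,5] sigmatropic shift of hydrogen from a methyl group, cis to the carbonyl group, to the oxygen of an enone or enal, giving a dienol.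

Where do the geometries come from? The saddle point and the minima on both sides were optimised at B3LYP-D3(BJ)/def2-SVP in the gas phase, and each other level named here is a single point on those geometries. How high is the barrier, what separates reactant and product, and how far does each number shift from level to level? Unless the sentence names something else, read every energy as electronic energy at B3LYP-D3(BJ)/def2-SVP in the gas phase and every barrier as measured from the reactant at its lowest located minimum.

What does the geometry's own level give? The calculation finds a barrier of 26.6 kcal/mol in electronic energy above the reactant at its lowest located minimum at B3LYP-D3(BJ)/def2-SVP in the gas phase. Reactant and product are linked by a reaction energy that comes to 9.9 kcal/mol in electronic energy between the reactant and the product, each at its lowest located minimum at B3LYP-D3(BJ)/def2-SVP in the gas phase.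

Is that barrier a feature of the step alone, or does it carry the mark of the level? The test is to change the level and leave the geometries alone. Take B3LYP/6-31G(d) next. The step then stands at a barrier of 30.6 kcal/mol in electronic energy above the reactant at its lowest located minimum at B3LYP/6-31G(d)//B3LYP-D3(BJ)/def2-SVP in the gas phase. Its two ends are linked by a reaction energy that comes to 13.9 kcal/mol in electronic energy between the reactant and the product, each at its lowest located minimum at B3LYP/6-31G(d)//B3LYP-D3(BJ)/def2-SVP in the gas phase. Going from B3LYP-D3(BJ)/def2-SVP to B3LYP/6-31G(d)//B3LYP-D3(BJ)/def2-SVP, in electronic energy in the gas phase, raises the barrier, counted from the reactant at its lowest located minimum, by 4.0 kcal/mol.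

Now for a pair of levels that differ in basis set. The first of the pair yields a barrier of 31.5 kcal/mol in electronic energy above the reactant at its lowest located minimum at M06-2X/6-31G(d)//B3LYP-D3(BJ)/def2-SVP in the gas phase. Beside it stands a reaction energy that comes to 11.1 kcal/mol in electronic energy between the reactant and the product, each at its lowest located minimum at M06-2X/6-31G(d)//B3LYP-D3(BJ)/def2-SVP in the gas phase. Going from B3LYP-D3(BJ)/def2-SVP to M06-2X/6-31G(d)//B3LYP-D3(BJ)/def2-SVP, in electronic energy in the gas phase, raises the barrier, counted from the reactant at its lowest located minimum, by 4.9 kcal/mol. The second of the pair yields a barrier of 29.6 kcal/mol in electronic energy above the reactant at its lowest located minimum at M06-2X/6-311+G(d,p)//B3LYP-D3(BJ)/def2-SVP in the gas phase. Beside that stands a reaction energy that comes to 6.9 kcal/mol in electronic energy between the reactant and the product, each at its lowest located minimum at M06-2X/6-311+G(d,p)//B3LYP-D3(BJ)/def2-SVP in the gas phase. Going from B3LYP-D3(BJ)/def2-SVP to M06-2X/6-311+G(d,p)//B3LYP-D3(BJ)/def2-SVP, in electronic energy in the gas phase, raises the barrier, counted from the reactant at its lowest located minimum, by 3.0 kcal/mol.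

Two levels remain to be asked. What does PBE0-D3(BJ)/def2-TZVP report? The answer is a barrier of 26.0 kcal/mol in electronic energy above the reactant at its lowest located minimum at PBE0-D3(BJ)/def2-TZVP//B3LYP-D3(BJ)/def2-SVP in the gas phase, and for the ends of the step the calculation has a reaction energy that comes to 8.4 kcal/mol in electronic energy between the reactant and the product, each at its lowest located minimum at PBE0-D3(BJ)/def2-TZVP//B3LYP-D3(BJ)/def2-SVP in the gas phase. Going from B3LYP-D3(BJ)/def2-SVP to PBE0-D3(BJ)/def2-TZVP//B3LYP-D3(BJ)/def2-SVP, in electronic energy in the gas phase, moves the barrier, counted from the reactant at its lowest located minimum, by 0.6 kcal/mol: the two values count as about the same.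

And ωB97X-D/def2-SVP? Here the step has a barrier of 28.4 kcal/mol in electronic energy above the reactant at its lowest located minimum at ωB97X-D/def2-SVP//B3LYP-D3(BJ)/def2-SVP in the gas phase, and its ends are linked by a reaction energy that comes to 9.8 kcal/mol in electronic energy between the reactant and the product, each at its lowest located minimum at ωB97X-D/def2-SVP//B3LYP-D3(BJ)/def2-SVP in the gas phase. Going from B3LYP-D3(BJ)/def2-SVP to ωB97X-D/def2-SVP//B3LYP-D3(BJ)/def2-SVP, in electronic energy in the gas phase, raises the barrier, counted from the reactant at its lowest located minimum, by 1.8 kcal/mol.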